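How does this four-membered ring ketone come apart, and how high is the climb?

Let us read the drawing together: `CO[C:9]1=[C:4](OC)[C@@H:5](c2ccco2)[C:6]1=O>>CO[C:9](/[C:4](OC)=[CH:5]\c1ccco1)=[C:6]=O`. The reactant is a four-membered ring ketone. C9 and C4 each carry a methoxy group and share the ring double bond. C5 carries a hydrogen and a furyl group, and it sits next to C4 and to the carbonyl carbon C6. C6 is also bonded to C9.

Now compare the two sides of the arrow. C6-C5 breaks. C6-C9 rises to a double bond, C4-C5 rises to a double bond, and C9-C4 drops to a single bond. The methoxy groups stay on C9 and C4, the furyl group stays on C5, and the oxygen stays on C6.

As drawn, from left to right, this step is an electrocyclic ring opening of a cyclobutenone to a vinylketene.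

What could one foresee from these structures alone? The forecaster reasoned that the furyl group on C5 would delocalize the partial radical or cationic character building at C5. It expected the methoxy group on C4 to stabilize the new double bond to C5, and it expected the methoxy group on C9 to donate into the ketene part. The forecaster concluded that these groups would bring the barrier below that of an unsubstituted cyclobutenone. The forecaster assumed a concerted opening, and it expected a single transition state with no intermediate. The forecaster pictured C6-C5 at that transition state between a bond and a broken contact. It concluded that the transition state should be central.

Now we follow the path, and from here on, energies are given in electronic energy at B3LYP-D3(BJ)/def2-SVP in the gas phase, unless something else is named, and a barrier is counted from the minimum at the reactant end of the path. For the bonds, the bond orders are of Wiberg's kind, in the IAO basis.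

Start with the bond that breaks, C6-C5. 2% into the stretch of the path in which the bonds change, the electronic energy at B3LYP-D3(BJ)/def2-SVP in the gas phase stands at 11.5 kcal/mol above the minimum at the reactant end of the path; C6-C5 is 1.65 Å long (bond order 0.81).

Stay with C6-C5. 49% into that stretch the energy stands at 25.2 kcal/mol; C6-C5 is 2.19 Å long (bond order 0.37).

At 49% of that stretch the path is not yet at its end: the energy there lies 10.7 kcal/mol above the minimum at the product end of the path.

The calculation gives a reaction energy in electronic energy between the minima at the two ends of the path at B3LYP-D3(BJ)/def2-SVP in the gas phase that comes to 14.5 kcal/mol.

Where does the transition state lie? The transition state lies at 56% of the stretch of the path in which the bonds change. On its place along the path, the blind forecast that the transition state would be central does not hold: judged by how far the bond changes have come, the transition state is late.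

How high is the climb? The path shows a barrier in electronic energy above the minimum at the reactant end of the path at B3LYP-D3(BJ)/def2-SVP in the gas phase that comes to 25.5 kcal/mol. Beside it stands a barrier in electronic energy above the minimum at the reactant end of the path at ωB97M-V/def2-TZVP//B3LYP-D3(BJ)/def2-SVP in the gas phase that comes to 30.6 kcal/mol. As for the height, the blind forecast of 26.0 kcal/mol for the barrier in electronic energy above the minimum at the reactant end of the path at B3LYP-D3(BJ)/def2-SVP in the gas phase was 0.5 kcal/mol too high, which counts as a hit.

The blind forecast that the path would run in one stage holds: the path has a single stage.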